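On the left of `CC[N+:4](=[CH2:9])[O-:8].C[C:2](C)=[CH:3]C(=O)C(F)(F)F>>CC[N:4]1[CH2:9][C@H:3](C(=O)C(F)(F)F)[C:2](C)(C)[O:8]1`, C2 carries two methyl groups, C3 carries one hydrogen and the trifluoroacetyl group, N4 carries an ethyl group, and C9 is a methylene end. N4 bears the formal positive charge and O8 the formal negative one.

The step drawn here, read from left to right, is a 1,3-dipolar cycloaddition of a nitrone to an alkene.

Partner A is `[CH2:9]=[N+:4]([O-:8])CC`, which bears N4, O8 and C9, and partner B is `C[C:2](C)=[CH:3]C(=O)C(F)(F)F`, which bears C2 and C3. Two bonds form, C9-C3 and O8-C2. They close a ring of five atoms that contains N4, C9, C3, C2 and O8. C9-N4 drops to a single bond, and C3-C2 drops to a single bond. The trifluoroacetyl group, the two methyl groups and the ethyl group all stay outside the ring.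

From these structures the forecaster mistook C9 for the nucleophilic end, which in a nitrone is the oxygen, O8. It also mistook C3 beside the carbonyl acceptor for the electrophilic end of the alkene, which is in fact the β carbon, C2. On those mistaken premises, C9-C3 would pair the two most reactive termini and should be the further along at the transition state. O8-C2 was expected to trail because it would join what the forecaster wrongly took for a weaker nucleophile to a fully substituted carbon. The forecaster expected C9-C3 to be the shorter of the two forming bonds and O8-C2 the longer. The forecaster argued that the substitution at C2 and the loss of translational and rotational entropy would both raise the free-energy barrier above the electronic one. It judged that the trifluoroacetyl group would not offset this.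

What does the transition state look like? The saddle point discussed here is endo, with trifluoroacetyl as the reference group, and has that group's carbonyl turned s-cis to the reacting C3-C2 double bond, and its reacting atoms form a ring of five atoms. The optimised structure has lengths of 2.33 Å for C9-C3 and 1.78 Å for O8-C2 at the transition state. The forecast of 2.15 Å for C9-C3 is 0.18 Å shorter than the calculated value. The forecast of 2.45 Å for O8-C2 is 0.67 Å longer than the calculated value. The finished ring then has C9-C3 measuring 1.55 Å at the product end of the path and O8-C2 measuring 1.45 Å.

How far has each forming bond come? For this question, by bond order is meant the Wiberg bond order in the IAO basis, by charge the IAO charge, at B3LYP-D3(BJ)/def2-SVP. C9-C3 has made 29% of its change in bond order at the transition state, and O8-C2 has made 60% of its change in bond order. As for the sequence, along the path C9-C3 lags behind O8-C2. The blind forecast that C9-C3 would be further along than O8-C2 at the transition state does not hold: at the transition state, O8-C2 is further along than C9-C3. On average the two forming bonds stand at 44% of their change in bond order at the transition state, and the two forming bonds show a synchronicity of 0.64 at the transition state. Among the bonds already present, the structure has a C9-N4 bond order of 1.47 at the transition state, a C3-C2 bond order of 1.21 and an N4-O8 bond order of 1.11.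

Where between reactant and product does this point lie? The transition state is central, and along the path the bonds change in one stage.

In which direction does charge pass between the partners? Partner A has given up 0.18 e of charge at the transition state, and partner B has taken up 0.18 e of charge at the transition state. On the frontier orbitals of the separate partners, the gap from the HOMO of partner B to the LUMO of partner A at B3LYP-D3(BJ)/def2-SVP, 6.9 eV, is larger than the gap from the HOMO of partner A to the LUMO of partner B at B3LYP-D3(BJ)/def2-SVP, 3.8 eV.

How high is the climb? Here the level is ωB97M-V/def2-TZVP//B3LYP-D3(BJ)/def2-SVP in the gas phase, energies are told in free energy (low modes after Grimme, 1 atm) and a barrier is measured from the separated molecules, save where something else is named. The calculation gives a 19.6 kcal/mol barrier above the separated molecules, in free energy (low modes after Grimme, 1 atm) at ωB97M-V/def2-TZVP//B3LYP-D3(BJ)/def2-SVP in the gas phase. The blind forecast of 25.0 kcal/mol for the barrier in free energy (low modes after Grimme, 1 atm) above the separated molecules at ωB97M-V/def2-TZVP//B3LYP-D3(BJ)/def2-SVP in the gas phase lies 5.4 kcal/mol over the calculated value. The step closes with a reaction energy of -13.5 kcal/mol between the separate, relaxed molecules of the two sides, in free energy (low modes after Grimme, 1 atm) at ωB97M-V/def2-TZVP//B3LYP-D3(BJ)/def2-SVP in the gas phase.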